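The question is which bonds change in the step `CC(C)C[C@H:3]([CH3:8])[O:7][CH:6]=[O:9]>>CC(C)C[CH:3]=[CH2:8].[O:7]=[CH:6][OH:9]`, how high its barrier stands and where its transition state lies.

In `CC(C)C[C@H:3]([CH3:8])[O:7][CH:6]=[O:9]`, C3 carries four groups: a hydrogen, the oxygen O7 of the ester group, the methyl carbon C8, and a branched chain of four carbons that bears no label. C3 is a stereocentre as drawn. H8 is one of the three hydrogens on C8. O7 links C3 to C6, and C6 bears a hydrogen and the doubly bonded oxygen O9. The line of atoms from H8 through C8, C3, O7 and C6 ends at O9, an oxygen with no bond to H8 in the reactant.

On the product side stand `[CH2:8]=[CH:3]CC(C)C`, in which C3 and C8 are the two carbons of the double bond at the end of the chain, and `[O:7]=[CH:6][OH:9]`, in which O9 carries the former H8 and O7 is the doubly bonded oxygen on C6. The drawing fixes what must happen at the named atoms. H8-O9 forms. H8-C8 breaks, and C3-O7 breaks. C8-C3 rises to a double bond, O7-C6 rises to a double bond, and C6-O9 drops to a single bond. At the transition state the reacting atoms form a ring of six atoms: H8, C8, C3, O7, C6 and O9.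

As drawn, from left to right, this step is an ester pyrolysis (syn elimination of an acid from a carboxylic or carbonic ester).

To follow these atoms along the path, note that bond orders are Wiberg bond orders in the IAO basis. Barriers are counted from the minimum at the reactant end of the path; unless something else is named they are given in electronic energy, in the gas phase, at B3LYP-D3(BJ)/def2-SVP.

The atoms to watch are H8, with C8 on one side and O9 on the other, and O7 on C3. 27% into the stretch of the path in which the bonds change, the electronic energy at B3LYP-D3(BJ)/def2-SVP in the gas phase stands at 28.0 kcal/mol above the minimum at the reactant end of the path; H8-O9 is 1.74 Å long (bond order 0.07), H8-C8 is 1.10 Å long (0.85), C3-O7 is 1.84 Å long (0.68).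

Where does the transition state lie? The transition state lies at 61% of the stretch of the path in which the bonds change. How high does it stand? The calculation gives a barrier in electronic energy above the minimum at the reactant end of the path at B3LYP-D3(BJ)/def2-SVP in the gas phase that comes to 43.7 kcal/mol. Beside it stands a barrier in electronic energy above the minimum at the reactant end of the path at ωB97M-V/def2-TZVP//B3LYP-D3(BJ)/def2-SVP in the gas phase that comes to 47.7 kcal/mol.

How far have the bond changes come at that point? Judged by how far the bond changes have come at the transition state, 54% on average (under 40% early, over 60% late), the transition state is central; the per cent of the stretch says where it lies on the way, which is another measure. Along the path the bonds change in one stage.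

Back to H8 between C8 and O9, and to O7 on C3. 75% into the stretch of the path in which the bonds change, the electronic energy at B3LYP-D3(BJ)/def2-SVP in the gas phase stands at 35.2 kcal/mol above the minimum at the reactant end of the path; H8-O9 is 1.03 Å long (bond order 0.67), H8-C8 is 1.63 Å long (0.16), C3-O7 is 2.14 Å long (0.12). At 75% of that stretch the path is not yet at its end: the energy there lies 21.8 kcal/mol above the minimum at the product end of the path. For the whole step the computed result is a reaction energy of 13.4 kcal/mol in electronic energy between the minima at the two ends of the path at B3LYP-D3(BJ)/def2-SVP in the gas phase.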